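Which bonds have to be made and broken between the labelled atoms is read from the reaction as drawn: `COC/[N:3]=[C:9](\C)[N-:5][N+:1]#[C:7]C>>COC[n:3]1[c:7](C)[n:1][n:5][c:9]1C`. The step drawn here, read from left to right, is a ring closure of an N-imidoyl nitrile imine to a 4H-1,2,4-triazole. C7-N3 is the one bond that forms, and no bond between the labelled atoms breaks. The reactant `C[C:7]#[N+:1][N-:5]/[C:9](C)=[N:3]/COC` is an open chain. At one end of it, N3 bears a methoxymethyl group and is double-bonded to C9. C9 bears a methyl group and is singly bonded to N5, which carries a formal negative charge. N5 is bonded to N1, which carries a formal positive charge and is triple-bonded to C7, and C7, at the other end of the chain, bears the second methyl group. The new bond joins these two ends. The product `COC[n:3]1[c:7](C)[n:1][n:5][c:9]1C` is a five-membered ring of N3, C7, N1, N5 and C9, with no formal charge on any atom. C9-N3 drops to a single bond, N5-C9 rises to a double bond, and C7-N1 drops from a triple to a double bond. Barriers are heights above the reactant at its lowest located minimum; nothing was optimised in a solvent model: the gas-phase geometries are kept, and the energy in such a model is computed on them as they are; every barrier here is an electronic energy at B3LYP-D3(BJ)/def2-SVP. From the gas phase to a conductor-like polarizable continuum model of toluene this step's barrier goes from 4.7 kcal/mol to 5.5 kcal/mol: the change of medium shifts the barrier by +0.8 kcal/mol. Among the steps counted for the class, 44 in all, the same change of medium shifts the barrier by +0.5 kcal/mol in the median, and by +0.2 kcal/mol to +0.8 kcal/mol in eight of ten; this step belongs to those counted and lies at the upper edge of that span. For a further step that belongs to this class, add 0.5 kcal/mol to its barrier in the gas phase to estimate the one in the conductor-like model of toluene, the margin being 0.3 kcal/mol, the farthest that the span runs from its median; the margin is as wide as the shift scatters in the class and says nothing of a model's accuracy; with 0.3 kcal/mol of margin on 0.5 kcal/mol, eight cases of ten share the sign of the shift, while its size runs from +0.2 kcal/mol to +0.8 kcal/mol. With this step's own numbers the rule reads 4.7 kcal/mol plus 0.5 kcal/mol, or 5.2 kcal/mol; computed in the conductor-like model of toluene, the barrier is 5.5 kcal/mol, so that 0.3 kcal/mol lies between the two, inside the margin; the barrier in the gas phase, left as it is, lies 0.8 kcal/mol from the value computed in the conductor-like model of toluene.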